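`C[C:3]1=[C:1](Br)[CH2:2][C:8](=[O:4])[CH2:6]1>>C[C:3]([C:1](Br)=[CH2:2])=[CH2:6].[C-:8]#[O+:4]`

`C[C:3]1=[C:1](c2ncco2)[CH2:2][C:8](=[O:4])[CH2:6]1>>C[C:3]([C:1](c1ncco1)=[CH2:2])=[CH2:6].[C-:8]#[O+:4]`

Taken from left to right as drawn, the one reaction is a cheletropic loss of carbon monoxide from a cyclic ketone to a diene and so is the other.

The single change between the two structures is the group on C1: the bromo member carries a bromine atom there, and the oxazol-2-yl member carries an oxazol-2-yl ring, joined through the ring carbon that stands between its nitrogen and its oxygen. On the left-hand side of each reaction stands one molecule, a cyclic ketone with a five-membered carbon ring. Its carbonyl carbon is C8, and O4 is the carbonyl oxygen. On the right-hand side stand two molecules: an open-chain diene bearing the group of its member, and carbon monoxide, made up of C8 and O4. The same bonds change in both members. C2-C8 and C6-C8 break. C1-C2 rises to a double bond, C3-C6 rises to a double bond, and C1-C3 drops to a single bond, so the diene runs C2, C1, C3, C6. C8-O4 is drawn double on the left and triple on the right. The group stands on C1 on both sides, an atom whose own bonds change, and C1 is bonded to C2 and C3.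

For both members the reaction energy is taken between the separate, relaxed molecules of the two sides, right-hand side less left-hand side; the same structures, those optimised in the gas phase, are used in both media; a difference of 1.0 kcal/mol or less is too close to call; above that, the lower reaction energy is the more negative or less positive one; the four reaction energies are electronic energies, computed at B3LYP-D3(BJ)/def2-SVP.

The reaction energies in the gas phase are 33.9 kcal/mol (the bromo member) and 35.8 kcal/mol (the oxazol-2-yl member); the bromo member's reaction energy is the lower of the two, by 1.9 kcal/mol.

The bromo member's reaction energy in a conductor-like polarizable continuum model of toluene amounts to 35.2 kcal/mol, the oxazol-2-yl member's to 37.2 kcal/mol; the difference comes to 2.0 kcal/mol, and the lower value belongs to the bromo member.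

The difference, the oxazol-2-yl member's reaction energy less the bromo member's, is what a formal exchange would cost or give: the oxazol-2-yl member's reaction forwards together with the bromo member's backwards.

On going from the gas phase to the conductor-like model of toluene the reaction energy of the bromo member shifts by +1.3 kcal/mol, the one of the oxazol-2-yl member by +1.4 kcal/mol; the difference between the two changes by 0.1 kcal/mol, from +1.9 kcal/mol to +2.0 kcal/mol.

For 320 pairs from 264 reactions of the class, the median shift of a reaction energy is 1.3 kcal/mol in size, the median change of a difference 0.2 kcal/mol; eight in ten differences change by 0.4 kcal/mol or less; a lower member can be named in the gas phase in 192 pairs: in the conductor-like model of toluene the same member is lower in 178, the other in none, and the call is too close in 14; this pair is part of that count.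

Looking ahead to the next pair of this class, estimate the difference in the conductor-like model of toluene by the one in the gas phase; eight times out of ten the two lie within 0.4 kcal/mol; the ranking is kept in 178 of 192 ranked pairs; one reaction energy alone shifts by 1.3 kcal/mol in the median, at least double the 0.2 kcal/mol of a difference; agreement between the two settings is counted; the accuracy of the continuum model is a separate matter.

For this pair the rule is off by 0.1 kcal/mol, a miss within the 0.4 kcal/mol that covers eight pairs in ten; and the bromo member keeps the lower reaction energy from the gas phase to the conductor-like model of toluene.

How often such an estimate holds was counted on some computed cases of the class; for further cases it may hold less often.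

On the same geometries the more reliable ωB97M-V/def2-TZVP gives gas-phase reaction energies of +28.0 kcal/mol for the bromo member and +29.1 kcal/mol for the oxazol-2-yl member.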